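For the step `COc1ccccc1-c1ccc2c(c1)C(C[S@@+]([O-])C[CH:7]=[CH2:6])=CC(C)(C)N2.Fc1ccc([C:8]#[N+:4][O-:5])cc1>>COc1ccccc1-c1ccc2c(c1)C(C[S@@+]([O-])C[C@H:7]1[CH2:6][C:8](c3ccc(F)cc3)=[N:4][O:5]1)=CC(C)(C)N2`, state which bonds change, what the transition state looks like and how high the barrier is.

C6-C8 and C7-O5 have to form. Nothing is drawn as breaking: every pair of atoms bonded in the reactants stays bonded in the product. C6-C7 becomes single. C8-N4 is drawn triple in the reactants and double in the product, while N4-O5 is drawn single on both sides. In kind, the step is a cycloaddition of a nitrile oxide to a terminal alkene.

Now the groups on the reacting atoms. C6 is a methylene end that bears only hydrogens. C7 bears one hydrogen and the methylene group joined to the sulfur, which carries an oxygen. C8 bears the fluorophenyl ring and is bonded to N4, which carries O5. The product holds a new five-membered ring made of three carbons, one nitrogen and one oxygen.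

This leaves four open questions. How long are the two new bonds at the transition state? How far has each bond changed there? Which partner gives electrons? How high is the barrier, and where does the step end? A neural network potential named OrbMol v2 yielded both geometries and energies. The potential was trained to match ωB97M-V with def2-TZVPD. A small network taught on similar steps at the potential's target DFT level corrected both geometries and energies.

The optimised transition state has 2.16 Å for C6-C8 and 2.27 Å for C7-O5 at the saddle point. Beside these stand a C6-C8 distance of 1.50 Å at the product end of the path and a C7-O5 distance of 1.45 Å at the product end.

For the next question, charges and Wiberg bond orders come from GFN2-xTB. The two new bonds appear as C6-C8 with a bond order of 0.27 in the transition state and C7-O5 with a bond order of 0.19. Within the two partners one finds C6-C7 with a bond order of 1.68, C8-N4 with a bond order of 2.07 and N4-O5 with a bond order of 1.37.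

As for the electrons, in the calculation the substrate has given up electron density at the saddle point, and the fluorophenyl nitrile oxide has taken up electron density at the saddle point.

The energies come last. On these energies, the measure is gas-phase electronic energy, from the separate molecules. This step has a barrier that comes to 8.0 kcal/mol. It closes with a -53.4 kcal/mol reaction energy between the separate, relaxed molecules of both sides. The path started from one initial conformer.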